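`O=[C:8]1[CH:7]=[C:9](Cl)[C@H:6]1Br>>O=[C:8]=[CH:7]/[C:9](Cl)=[CH:6]/Br`

`O=[C:8]1[CH:7]=[C:9](Cl)[C@H:6]1Cl>>O=[C:8]=[CH:7]/[C:9](Cl)=[CH:6]/Cl`

Taken from left to right as drawn, the one reaction is an electrocyclic ring opening of a cyclobutenone to a vinylketene and so is the other.

Same in both, the bromo member and the chloro member: the left-hand side is a four-membered ring of C6, C7, C8 and C9, with the carbonyl carbon C8 bonded to C6 and C7, a double bond between C7 and C9, and a chlorine on C9. The right-hand side has no ring: it is an open chain running from the oxygen through C8, C7 and C9 to C6. Bond changes, told once for both: C8-C6 breaks. C8-C7 rises to a double bond. C9-C6 rises to a double bond. C7-C9 drops to a single bond. The one changed group is the halogen on C6: bromine in the bromo member, chlorine in the chloro member. On both sides it sits directly on C6, an atom whose bonds change: an end of C8-C6 on the left, an end of C9-C6 on both sides.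

A reaction energy is, for both members, the difference between the reactant and the product, each at its lowest located minimum, left-hand side subtracted from right-hand side; only the medium changes; the reaction energies stay electronic and at B3LYP-D3(BJ)/def2-SVP; lower means further towards the negative; at 1.0 kcal/mol or less apart, two reaction energies are too close to call; the structures of reactants and products were optimised once, in the gas phase, and both media use them.

The bromo member's reaction energy in the gas phase amounts to -2.6 kcal/mol, the chloro member's to -3.7 kcal/mol: the chloro member is lower in reaction energy by 1.1 kcal/mol.

Taken in a conductor-like polarizable continuum model of acetonitrile, the reaction energy is -1.0 kcal/mol in the bromo member's case and -2.1 kcal/mol in the chloro member's, so that the chloro member lies 1.1 kcal/mol lower.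

Run the chloro member's reaction forwards and the bromo member's backwards, on paper: the energy of that exchange is the chloro member's reaction energy less the bromo member's.

The bromo member's reaction energy shifts by +1.6 kcal/mol between the gas phase and the conductor-like model of acetonitrile; the chloro member's shifts by +1.6 kcal/mol; the difference is -1.1 kcal/mol both times: unchanged to the tenth.

In this class, where 275 pairs of 256 reactions are counted, signs aside, the median is 1.8 kcal/mol for a reaction energy's shift and 0.5 kcal/mol for a difference's change, and 1.0 kcal/mol bounds the change in eight pairs out of ten; a lower member is named in the gas phase in 198 pairs; in the conductor-like model of acetonitrile that member stays lower in 184, gives way in none, and the call is too close in 14; that count includes this pair.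

For one more pair from the class, carry the difference in the gas phase over unchanged; eight times out of ten the difference in the conductor-like model of acetonitrile lies within 1.0 kcal/mol of that; the ranking is kept in 184 of 198 ranked pairs; one reaction energy alone shifts by 1.8 kcal/mol in the median, at least double the 0.5 kcal/mol of a difference; the 1.0 kcal/mol reflects how the differences scatter, not how accurate the continuum model is.

The rule holds exactly here: the difference is the same to the tenth at both settings; the ranking is the same both times: the chloro member lies lower in the gas phase and in the conductor-like model of acetonitrile.

How often such an estimate holds was counted on some computed cases of the class; for further cases it may hold less often.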